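Which bonds are made and which are broken in `O=[c:6]1[o:3][n:5][c:4]([CH2:8]CC2CCC2)[o:9]1>>O=[C:6]=[O:3].C1CC(C[CH2:8][N:5]=[C:4]=[O:9])C1`?

As drawn, from left to right, this step is a loss of carbon dioxide from a dioxazolone to an isocyanate (the Lossen type).

Four bonds between labelled atoms are made or broken. C8-N5 forms. C8-C4 breaks. N5-O3 breaks. C6-O9 breaks. That makes one new bond and three lost ones. Two further bonds change their order as drawn. C4-O9 rises to a double bond in the isocyanate. O3-C6 rises to a double bond in carbon dioxide.

What is the starting molecule? The structure `O=[c:6]1[o:3][n:5][c:4]([CH2:8]CC2CCC2)[o:9]1` holds a five-membered ring of C6, O3, N5, C4 and O9. Going round it, C6 is bonded to O3, O3 to N5, N5 to C4, C4 to O9 and O9 back to C6. The ring has one nitrogen and two oxygens, and its two carbons are C4 and C6.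

What sits on the reacting atoms? C4 and C6 are the two ring atoms with a group outside the ring. C6 carries a carbonyl oxygen. C4 carries a side chain through C8. C8 is a methylene group with two hydrogens. Its neighbour along the chain is a second methylene group, and that one bears a cyclobutane ring. The side chain holds carbon and hydrogen alone. N5, O3 and O9 carry no substituent.

What comes out at the other end? There are two molecules. The structure `O=[C:6]=[O:3]` is carbon dioxide, made of C6, O3 and the carbonyl oxygen that C6 bore from the start. The structure `C1CC(C[CH2:8][N:5]=[C:4]=[O:9])C1` is the isocyanate, in which the atoms run C8, N5, C4, O9 in a line of bonds. C4 now has N5 and O9 as its neighbours, and the side chain ends on N5. The cyclobutane ring and the second methylene group are present in the isocyanate as they were in the reactant. The five-membered ring is absent from both products. No atom bears a formal charge in any of the three structures.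

How far have the four bonds come at the saddle point between this reactant and these two products?

A bond's progress is the share made of its change in Wiberg bond order from end to end of the path; the energies, electronic, in the gas phase, at B3LYP-D3(BJ)/def2-SVP, count from the minimum at the reactant end of the path. 38.5 kcal/mol is the barrier, -43.5 kcal/mol the reaction energy. At the saddle point C8-N5 measures 2.20 Å (bond order 0.15), C8-C4 measures 1.57 Å (bond order 0.82), N5-O3 measures 1.94 Å (bond order 0.34) and C6-O9 measures 2.19 Å (bond order 0.17).

46%: so far, on the mean, the four forming and breaking bonds have come at the saddle point; over 65 steps of the class, computed alike, the median is 45%, and the middle eight tenths run from 44% to 46%: this step lies at the upper edge of that span. Of these steps the half with a reaction energy of -46.0 kcal/mol or under has its saddle points at a median of 45%, the other half at 46%: in this class the two halves do not part clearly; this step is of the less downhill half. Three classes, computed alike and ordered by their median reaction energies, each with that median and, behind it, the median of how far the bonds have come at its saddle points: this step's own class, 65 steps: -46.0 kcal/mol, 45%; 195 steps of the kind a rearrangement of an isocyanide to a nitrile: -19.3 kcal/mol, 61%; 49 steps of the kind a loss of carbon monoxide from a pyrrole-2,3-dione to an imidoylketene: +39.7 kcal/mol, 75%. At the more reliable ωB97M-V/def2-TZVP the median reaction energy for the loss of carbon monoxide from a pyrrole-2,3-dione to an imidoylketene would be about +31 kcal/mol in place of +39.7 kcal/mol.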